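Which groups sit on the reacting atoms? You can read them off the step as drawn: `C[N:5]=[N+:1]=[N-:9].C[C:2]#[C:3]c1cccc(F)c1>>C[n:5]1[n:1][n:9][c:2](C)[c:3]1-c1cccc(F)c1`. The step drawn here, read from left to right, is a 1,3-dipolar cycloaddition of an azide to an alkyne. On the left stands methyl azide, a chain of three nitrogens, N5, N1 and N9, with a methyl group on N5, a formal plus charge on N1 and a formal minus charge on N9. Beside it stands an alkyne whose triple bond joins C2 and C3. C2 carries a methyl group, and C3 carries a phenyl ring with a fluorine meta to the alkyne, so neither alkyne carbon bears a hydrogen. What stands on the right? One molecule, a triazole: a five-membered ring of three nitrogens and two carbons, with no formal charges. Which bonds are new? Two bonds form: N5-C3, which ties the methyl-bearing nitrogen to the aryl-bearing carbon, and N9-C2, which ties the unsubstituted end nitrogen to the methyl-bearing carbon. And which are gone? No bond is drawn as breaking, but the triple bond is gone from the drawing: C2 and C3 are now adjacent ring atoms.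

Both levels are run on one set of geometries, from B3LYP-D3(BJ)/def2-SVP; each reaction energy is taken between the separate, relaxed molecules of the two sides; the comparison is of electronic energies in the gas phase. This step's reaction energy is -72.0 kcal/mol at B3LYP-D3(BJ)/def2-SVP and -64.2 kcal/mol at B3LYP-D3(BJ)/def2-TZVP; the shift is +7.8 kcal/mol. For this class (427 counted steps), the median shift is +8.2 kcal/mol and eight of ten fall between +7.1 kcal/mol and +9.3 kcal/mol; this step, one of those counted, lies inside that span. Given a further step of the class, add 8.2 kcal/mol to its reaction energy at B3LYP-D3(BJ)/def2-SVP to estimate the one at B3LYP-D3(BJ)/def2-TZVP, allowing 1.1 kcal/mol, that span's farthest reach from its median; what the margin covers is the shift's spread among the counted steps, not the error of either level. Worked on this step, -72.0 kcal/mol plus 8.2 kcal/mol makes -63.8 kcal/mol, against -64.2 kcal/mol at B3LYP-D3(BJ)/def2-TZVP, a gap of 0.4 kcal/mol, inside the margin.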